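Bonds to make and break, read off `C[BH-:9](C)[O+:6]=[C:5](C)c1ccoc1>>C[B:9](C)[O:6][C@H:5](C)c1ccoc1`: H9-C5 is the new one, B9-H9 is the one lost. The step drawn here, read from left to right, is a hydride shift from boron to carbon in the Lewis adduct of a borane and a carbonyl compound. Left side: one species carrying two formal charges. B9 is the negative centre, with four bonds: to two methyl groups, to H9 and to O6. O6 is the positive centre, double-bonded to C5 and single-bonded to B9. C5 has no hydrogen here; its three partners are O6, a methyl carbon and a carbon of a furan ring, and that ring carbon has no bond to the ring oxygen. The ring has five atoms, four carbons and one oxygen, and the three carbons with free positions each carry a hydrogen. Right side: one neutral molecule, a borinic ester, with no formal charges anywhere. H9 passes from B9 to C5. B9 now has three bonds, to its two methyl groups and to O6. C5-O6 drops to a single bond, and O6 has two single bonds, one to C5 and one to B9. C5 now has four different substituents: the former H9, O6, the methyl group and the furan ring. It is a stereocentre, and the drawing gives it one specific configuration. By reaction energy is meant the difference between the reactant and the product, each at its lowest located minimum; the comparison is of electronic energies in the gas phase; the two levels differ in how the energy is computed, not in the structures: the geometries are those of B3LYP-D3(BJ)/def2-SVP. For this step the calculation gives a reaction energy of -36.1 kcal/mol at B3LYP-D3(BJ)/def2-SVP and of -35.8 kcal/mol at B3LYP-D3(BJ)/def2-TZVP; that is a shift of +0.3 kcal/mol. Among the 253 steps counted for this class, the shift has a median of +1.1 kcal/mol, eight of ten from +0.3 kcal/mol to +1.5 kcal/mol; this step, one of those counted, lies at the lower end of that span. As to a further step of the class, the estimate of the reaction energy at B3LYP-D3(BJ)/def2-TZVP is the value at B3LYP-D3(BJ)/def2-SVP plus 1.1 kcal/mol, with a margin of 0.8 kcal/mol (how far that span reaches from its median); the margin is on the shift between the two levels alone, not on how accurate either level is. On this step: -36.1 kcal/mol plus 1.1 kcal/mol gives -35.0 kcal/mol, where B3LYP-D3(BJ)/def2-TZVP gives -35.8 kcal/mol; the difference, 0.8 kcal/mol, is inside the margin.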